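`C[C@@H:7]1/C(=N/O)[CH2:6][NH:2]1`

At the saddle point the reacting atoms form a ring of five: H7, C7, N2, C6 and H6. In the reactant `C[C@@H:7]1/C(=N/O)[CH2:6][NH:2]1` both C7 and C6 are carbon atoms of a four-membered ring and both are joined to N2. C7 carries the methyl group and H7, while C6 carries H6.

What has to happen to these atoms? C7-H7 breaks, C6-H6 breaks, and H7-H6 forms, so the two hydrogen atoms leave as `[H][H]`. What remains is `C[C+:7]1[NH:2][CH:6]=C1[N-]O`, drawn with a positive charge on C7, a negative charge on the nitrogen that bears the hydroxyl group, a single bond in place of that nitrogen's double bond to the ring, and a double bond from C6 to the neighbouring ring carbon.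

How high is the climb to a saddle point at which two carbon-hydrogen bonds are given up in the same step? A convention comes before the number: energies are given in electronic energy at B3LYP-D3(BJ)/def2-SVP in the gas phase, unless something else is named, and a barrier is counted from the minimum at the reactant end of the path. On the geometry's own surface the calculation gives a barrier in electronic energy above the minimum at the reactant end of the path at B3LYP-D3(BJ)/def2-SVP in the gas phase that comes to 81.0 kcal/mol.

Where does the path end? For the product side the calculation gives a reaction energy of 71.3 kcal/mol in electronic energy between the minima at the two ends of the path at B3LYP-D3(BJ)/def2-SVP in the gas phase.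

How much do these two numbers move when the structures are kept and the energies are evaluated anew? The next level in turn yields a barrier in electronic energy above the minimum at the reactant end of the path at M06-2X/def2-TZVP//B3LYP-D3(BJ)/def2-SVP in the gas phase that comes to 89.0 kcal/mol. Set against the starting value, going from B3LYP-D3(BJ)/def2-SVP to M06-2X/def2-TZVP//B3LYP-D3(BJ)/def2-SVP, in electronic energy in the gas phase, raises the barrier, counted from the minimum at the reactant end of the path, by 8.0 kcal/mol. For the far end of the path the calculation gives a reaction energy of 77.3 kcal/mol in electronic energy between the minima at the two ends of the path at M06-2X/def2-TZVP//B3LYP-D3(BJ)/def2-SVP in the gas phase.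

What does the remaining level say about the same structures? Here the calculation gives a barrier in electronic energy above the minimum at the reactant end of the path at ωB97M-V/def2-TZVP//B3LYP-D3(BJ)/def2-SVP in the gas phase that comes to 88.4 kcal/mol. Against the starting value, going from B3LYP-D3(BJ)/def2-SVP to ωB97M-V/def2-TZVP//B3LYP-D3(BJ)/def2-SVP, in electronic energy in the gas phase, raises the barrier, counted from the minimum at the reactant end of the path, by 7.4 kcal/mol. For the product side the calculation gives a reaction energy of 78.8 kcal/mol in electronic energy between the minima at the two ends of the path at ωB97M-V/def2-TZVP//B3LYP-D3(BJ)/def2-SVP in the gas phase.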